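`C/[C:5](c1cccc([N+](=O)[O-])c1)=[S+:2]\[O-:1].CC(=O)[C:8]#[CH:4]`

Right, what is drawn? C5 carries a methyl group and a nitrophenyl ring, and it is double-bonded to S2. S2 bears a formal positive charge, and O1, attached to S2, a formal negative one. On the other partner, C4 carries one hydrogen and C8 carries an acetyl group. C4 and C8 share a triple bond. I write the step out: `C/[C:5](c1cccc([N+](=O)[O-])c1)=[S+:2]\[O-:1].CC(=O)[C:8]#[CH:4]>>CC(=O)[C:8]1=[CH:4][C@:5](C)(c2cccc([N+](=O)[O-])c2)[S:2][O:1]1`.

The step drawn here, read from left to right, is a 1,3-dipolar cycloaddition of a sulfine (a thiocarbonyl oxide) to an alkyne.

Two bonds form, C5-C4 and O1-C8. C5-S2 drops to a single bond. The product holds a five-membered ring. C4 and C8 stay joined in it by a double bond.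

What height should I set for this climb? The forecaster reasoned that C5 would become a quaternary centre and that this would raise the barrier. The acetyl group should help by lowering the empty orbital of the alkyne. The forecaster judged the sulfine moderately stabilized and not especially reactive, so it expected a barrier above that of the most facile additions. And the energy released? The forecaster reasoned that an alkyne turned into a ring alkene with two new sigma bonds would be strongly downhill. It expected the weak sulfur-oxygen single bond and the lost stabilization of the sulfine to temper that.

Now I commit to numbers. What follows is electronic energy at ωB97M-V/def2-TZVP on geometries from B3LYP-D3(BJ)/def2-SVP in the gas phase wherever nothing else is named, with each barrier counted from the separated molecules. For this saddle point the calculation gives a barrier in electronic energy above the separated molecules at ωB97M-V/def2-TZVP//B3LYP-D3(BJ)/def2-SVP in the gas phase that comes to 18.0 kcal/mol. The blind forecast of 18.0 kcal/mol for the barrier in electronic energy above the separated molecules at ωB97M-V/def2-TZVP//B3LYP-D3(BJ)/def2-SVP in the gas phase came out exactly right, which counts as a hit.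

Next question: how far does the height depend on the method? Keeping the structures of the saddle point and of the minima on both sides as B3LYP-D3(BJ)/def2-SVP gave them, the barrier in electronic energy above the separated molecules in the gas phase is 8.2 kcal/mol at B3LYP-D3(BJ)/def2-SVP, 19.0 kcal/mol at M06-2X/def2-TZVP, 7.5 kcal/mol at PBE0-D3(BJ)/def2-SVP, 21.0 kcal/mol at ωB97X-D/def2-TZVP and 18.0 kcal/mol at ωB97M-V/def2-TZVP. I take the three shifts one at a time, each measured from the level that made the structures. Going from B3LYP-D3(BJ)/def2-SVP to PBE0-D3(BJ)/def2-SVP//B3LYP-D3(BJ)/def2-SVP, in electronic energy in the gas phase, moves the barrier, counted from the separated molecules, by 0.7 kcal/mol, which counts as about the same. Next, going from B3LYP-D3(BJ)/def2-SVP to M06-2X/def2-TZVP//B3LYP-D3(BJ)/def2-SVP, in electronic energy in the gas phase, raises the barrier, counted from the separated molecules, by 10.8 kcal/mol. Then, going from B3LYP-D3(BJ)/def2-SVP to ωB97X-D/def2-TZVP//B3LYP-D3(BJ)/def2-SVP, in electronic energy in the gas phase, raises the barrier, counted from the separated molecules, by 12.7 kcal/mol.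

Where does the step lead? The step has a -52.1 kcal/mol reaction energy in electronic energy between the separate, relaxed molecules of the two sides at ωB97M-V/def2-TZVP//B3LYP-D3(BJ)/def2-SVP in the gas phase. The blind forecast of -38.0 kcal/mol for the reaction energy in electronic energy between the separate, relaxed molecules of the two sides at ωB97M-V/def2-TZVP//B3LYP-D3(BJ)/def2-SVP in the gas phase came out 14.1 kcal/mol too high. The path has a -44.8 kcal/mol reaction energy in electronic energy between the minima at the two ends of the path at ωB97M-V/def2-TZVP//B3LYP-D3(BJ)/def2-SVP in the gas phase. I also note a -51.5 kcal/mol reaction energy in electronic energy between the minima at the two ends of the path at B3LYP-D3(BJ)/def2-SVP in the gas phase.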